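The bonds to be made in `[CH:7]#[N+:6][NH-:5].COC[C:1](C)=[CH2:4]>>COC[C@:1]1(C)[NH:5][N:6]=[CH:7][CH2:4]1` are C7-C4 and N5-C1. As drawn, from left to right, this step is a 1,3-dipolar cycloaddition of a nitrile imine to an alkene. In `[CH:7]#[N+:6][NH-:5]` the three reacting atoms form a chain: C7 carries one hydrogen and is drawn triple-bonded to N6, which has a positive formal charge, and N5 carries one hydrogen and a negative formal charge. In `[CH2:4]=[C:1](C)COC` the double bond joins C4, a methylene end, to C1, which bears a methyl group and a methoxymethyl group. C4-C1 drops to a single bond, and C7-N6 is drawn double in `COC[C@@:1]1(C)[CH2:4][CH:7]=[N:6][NH:5]1`. That product holds a new five-membered ring of C1, N5, N6, C7 and C4, and it has no formal charges. C1 is now a stereocentre, with N5, C4, the methyl group and the methoxymethyl group as its four substituents. Counted from the separated molecules: electronic energies, gas phase, geometries from B3LYP-D3(BJ)/def2-SVP throughout. 10.7 kcal/mol at B3LYP/def2-SVP, 4.7 kcal/mol at B3LYP-D3(BJ)/def2-SVP: this step's barrier moves by -6.0 kcal/mol between the two. That move has a median of -6.6 kcal/mol in its class (175 steps computed alike) and runs from -8.0 kcal/mol to -5.7 kcal/mol in eight of ten: this step lies inside that span. For a next step of this class computed alike, add the class's median to its barrier at B3LYP/def2-SVP and allow 1.4 kcal/mol either way for the barrier at B3LYP-D3(BJ)/def2-SVP: of the steps counted, eight of ten or more bear that out. Left as it stands, this step's 10.7 kcal/mol at B3LYP/def2-SVP lies 6.0 kcal/mol from its barrier at B3LYP-D3(BJ)/def2-SVP; the sum with the median, 4.1 kcal/mol, is 0.6 kcal/mol off, within the allowance. This step is itself among the 175 steps counted.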